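Note to self, reaction `FC(F)(F)[C:4]([CH:9]=[CH2:5])=[O:2].CCO[CH:8]=[CH2:1]>>CCO[C@H:8]1[CH2:5][CH:9]=[C:4](C(F)(F)F)[O:2][CH2:1]1`: the bonds to make are C5-C8 and O2-C1, both new on the product side.

As drawn, from left to right, this step is a hetero-Diels-Alder reaction of a heterodiene with an alkene.

Left side, two molecules. The heterodiene is trifluoromethyl vinyl ketone, a four-atom chain O2, C4, C9, C5, with double bonds between O2 and C4 and between C9 and C5. The alkene is ethyl vinyl ether, its double bond being C8-C1. Right side, one molecule: a six-membered ring of five carbons and one oxygen, running C8, C5, C9, C4, O2, C1 and back to C8.

No atom leaves its partner altogether; the old bonds lose their double-bond status instead. C4-O2 drops to a single bond. C5-C9 drops to a single bond. C8-C1 drops to a single bond. C9-C4 rises to a double bond, the one double bond of the ring.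

Now the substituents. C5 and C1 are methylene ends on the left and ring methylene groups on the right. C4 carries the trifluoromethyl group, and C9 carries one hydrogen. C8 carries the ethoxy group and one hydrogen, and the product is drawn with one defined configuration at this carbon. O2 ends up as the ring oxygen, bonded to C4 and C1.

One set of geometries, optimised at B3LYP-D3(BJ)/def2-SVP, serves both levels; by reaction energy is meant the difference between the separate, relaxed molecules of the two sides; electronic energies in the gas phase are used throughout.

For this step the calculation gives a reaction energy of -24.8 kcal/mol at B3LYP/def2-SVP and of -30.3 kcal/mol at B3LYP-D3(BJ)/def2-SVP; the shift is -5.5 kcal/mol.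

For this class (174 counted steps), the shift has a median of -6.8 kcal/mol, eight of ten from -8.8 kcal/mol to -5.6 kcal/mol; this step is among those counted and lies over that span.

As to a further step of the class, the estimate of the reaction energy at B3LYP-D3(BJ)/def2-SVP is the value at B3LYP/def2-SVP less 6.8 kcal/mol, with a margin of 2.0 kcal/mol, as far as that span reaches from the median; that margin is on the change of level alone.

Worked on this step, -24.8 kcal/mol less 6.8 kcal/mol makes -31.6 kcal/mol, where B3LYP-D3(BJ)/def2-SVP gives -30.3 kcal/mol; the difference, 1.3 kcal/mol, is inside the margin; a step beyond the span's end nearer the median can still lie inside the margin, which is the span's longer side.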